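The reaction as drawn is `CC(C)(F)[C:2]#[CH:4].C1CO[BH:1]O1>>CC(C)(F)[C:2](=[CH2:4])[B:1]1OCCO1`. In the alkyne `[CH:4]#[C:2]C(C)(C)F`, the terminal carbon C4 carries one hydrogen, and the internal carbon C2 carries a carbon bearing fluorine and two methyl groups. The borane `[BH:1]1OCCO1` has a five-membered ring of boron, two oxygens and two carbons. In that molecule B1 stands between the two ring oxygens and carries H1. In the product `[CH2:4]=[C:2]([B:1]1OCCO1)C(C)(C)F`, B1 stands on C2, which keeps the fluorine-bearing carbon, and the former H1 stands on C4. Two bonds form, C2-B1 and C4-H1, and one breaks, B1-H1; C2-C4, drawn triple, drops to a double bond. As drawn, from left to right, this step is a hydroboration of an alkyne by a free monomeric borane, boron and hydrogen adding to one side over four centres.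

One saddle point connects these structures, and several questions about its barrier stand open. How high is it? From where is it counted? How far does the number move with the level of theory, and how far with the medium?

For all that comes, unless something else is named, barriers are counted from the separated molecules and given in electronic energy, in the gas phase, at ωB97M-V/def2-TZVP//B3LYP-D3(BJ)/def2-SVP. On that footing the step has a barrier that comes to 31.6 kcal/mol in electronic energy above the separated molecules at ωB97M-V/def2-TZVP//B3LYP-D3(BJ)/def2-SVP in the gas phase.

Two partners offer a second zero, the complex that they form. The climb from that complex comes out as a barrier that comes to 34.6 kcal/mol in electronic energy above the complex of the two partners at ωB97M-V/def2-TZVP//B3LYP-D3(BJ)/def2-SVP in the gas phase. How far apart do the two zeros lie at the level of the geometries? Counted from the complex of the two partners the barrier in electronic energy at B3LYP-D3(BJ)/def2-SVP in the gas phase is 4.7 kcal/mol higher than counted from the separated molecules. Keep basis-set superposition in mind: with a double-zeta basis, partners that sit close use each other's basis functions, so the complex and the saddle point both come out a few kcal/mol too low relative to the separated molecules.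

The next thing to vary is the level of theory, with the geometries held as they are. Side by side, the barrier in electronic energy above the separated molecules in the gas phase, always with the saddle point and the minima on both sides as optimised at B3LYP-D3(BJ)/def2-SVP, comes to 28.6 kcal/mol at B3LYP-D3(BJ)/def2-SVP, 30.3 kcal/mol at B3LYP-D3(BJ)/6-31G(d), 31.5 kcal/mol at M06-2X/6-311+G(d,p), 26.9 kcal/mol at ωB97X-D/def2-SVP and 31.6 kcal/mol at ωB97M-V/def2-TZVP. Each of these can also be set against the level of the geometries, one comparison at a time. In electronic energy in the gas phase, the change from B3LYP-D3(BJ)/def2-SVP to B3LYP-D3(BJ)/6-31G(d)//B3LYP-D3(BJ)/def2-SVP raises the barrier, counted from the separated molecules, by 1.7 kcal/mol. In electronic energy in the gas phase, the change from B3LYP-D3(BJ)/def2-SVP to M06-2X/6-311+G(d,p)//B3LYP-D3(BJ)/def2-SVP raises the barrier, counted from the separated molecules, by 2.9 kcal/mol. In electronic energy in the gas phase, the change from B3LYP-D3(BJ)/def2-SVP to ωB97X-D/def2-SVP//B3LYP-D3(BJ)/def2-SVP lowers the barrier, counted from the separated molecules, by 1.7 kcal/mol.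

Last comes the medium, with two continuum treatments for each of two solvents. Going from the gas phase to a conductor-like polarizable continuum model of acetonitrile at B3LYP-D3(BJ)/def2-SVP, in electronic energy, moves the barrier, counted from the separated molecules, by 0.5 kcal/mol: the two values count as about the same, and going from the gas phase to the SMD (solvation model based on density) continuum model of acetonitrile at B3LYP-D3(BJ)/def2-SVP, in electronic energy, moves the barrier, counted from the separated molecules, by 0.8 kcal/mol: the two values count as about the same. Going from the gas phase to a conductor-like polarizable continuum model of toluene at B3LYP-D3(BJ)/def2-SVP, in electronic energy, moves the barrier, counted from the separated molecules, by 0.2 kcal/mol: the two values count as about the same, and going from the gas phase to the SMD (solvation model based on density) continuum model of toluene at B3LYP-D3(BJ)/def2-SVP, in electronic energy, moves the barrier, counted from the separated molecules, by 0.6 kcal/mol: the two values count as about the same.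

Where does the step lead? The step shows a reaction energy of -52.0 kcal/mol in electronic energy between the minima at the two ends of the path at B3LYP-D3(BJ)/def2-SVP in the gas phase. The path has a reaction energy of -49.4 kcal/mol in electronic energy between the minima at the two ends of the path at ωB97M-V/def2-TZVP//B3LYP-D3(BJ)/def2-SVP in the gas phase.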